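What the forecaster could see was the structures, the bonds that change and what was asked. What it could not see was any number of the calculation.

The reaction as drawn is `S(C)c1nc(/[NH+:1]=[C:4](/c2ccc(cc2)F)C)c(C)c(C(=O)c2ccccc2)n1.C[c:2]1[nH:9]cc[cH:8]1.c1c(OP(Oc2ccccc2)(=O)[O-])cccc1>>C[C:2]1=[NH+:9]C=C[C@@H:8]1[C@@:4](c1ccc(cc1)F)([NH:1]c1nc(SC)nc(c1C)C(c1ccccc1)=O)C.c1ccc(cc1)OP(=O)(Oc1ccccc1)[O-]`.

As drawn, the step is an addition of an indole or pyrrole to an iminium ion, with a phosphate beside both.

Which atoms take part? In the reactants C4 is double-bonded to N1 and carries a methyl group and a fluorophenyl ring. In the pyrrole C8 is a ring carbon next to C2, and C2 carries the methyl group and is bonded to the ring nitrogen N9. Between reactants and product C4-C8 forms. N1-C4 falls to a single bond, C8-C2 becomes a single bond, and C2-N9 becomes a double bond.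

What should the step cost? The forecaster reasoned that the pyrimidine on N1 should make C4 a hungry electrophile. Against that, the methyl and aryl groups on C4 should shield it, and the aryl ring should share its charge. The phosphate anion was thought to grip the N1 proton tightly and damp the iminium. The pyrrole ring should also pay for the loss of its ring stabilisation, and a beta position should be a poorer site of attack than an alpha one. The methyl group on C2 should give some help with the developing charge. The forecaster concluded that the step should be endergonic or close to thermoneutral, with a rather late saddle point. From this picture it drew one figure for the barrier and one for the length of the forming bond.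

What is the barrier? The origin of energies and structures is a neural network potential, OrbMol v2. The scale is gas-phase free energy (298 K and 1 atm, low modes after Grimme), from the minimum at the start of the path, if nothing else is said; in that minimum the molecules lie together as one complex. For this step the computation gives a barrier of 16.1 kcal/mol. The blind guess of 18.0 kcal/mol for the barrier lies 1.9 kcal/mol over the calculated value. The barrier is that of a single initial conformer.

What separates the two sides of the step? The calculation assigns it a 9.4 kcal/mol reaction energy, between the path's two minima, the products staying together as an ion pair.

What do the changing bonds look like at the transition state? Bond orders are Wiberg's, from GFN2-xTB. The forming bond and its neighbour appear as C4-C8 with a bond order of 0.36 at the saddle and N1-C4 with a bond order of 1.30. The two ring bonds appear as C8-C2 with a bond order of 1.24 and C2-N9 with a bond order of 1.41.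

What length does the new bond have? The optimised structures show C4-C8 at 1.61 Å at the path's end and C4-C8 at 2.12 Å in the transition structure. The forecast of 2.05 Å for C4-C8 is 0.07 Å shorter than the calculated value. The potential was fitted to ωB97M-V with def2-TZVPD. To agree with DFT on steps of this kind, the energy of the saddle point was raised by four tenths of a kcal/mol.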